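How high is the barrier to turning this amide? Start with the drawing: `c1nc2c(ncnc2N)n1[C@@H]1[C@@H]([C@H](O)[C@@H:3]([C:5]([NH:4][c:1]2c(C)ccc[c:7]2C)=[O:6])[O:8]1)O`. What happens here is a turn about the carbon-nitrogen bond of an N-aryl amide. The moving part is C5-N4. C5 carries the carbonyl oxygen O6 and the sugar carbon C3, while N4 carries H4 and the aryl carbon C1. The aryl ring has a methyl group on each flank of C1, and O8 sits in the sugar ring, bonded to C3, with a fused nitrogen base attached further round that ring. The source of both energies and geometries is the neural network potential OrbMol v2.

The forecaster took the partial double bond of the secondary amide link C5-N4 as what set the barrier, since turning it broke the overlap between the nitrogen lone pair and the carbonyl. The forecaster judged that the methyl groups flanking C1 held the aryl ring nearly perpendicular to the amide plane, so the ring competed only weakly for that lone pair and the barrier belonged nearer an alkyl amide than a flat anilide. The forecaster reasoned that O8 on C3 withdrew electrons, made C5 hungrier for donation and added a little to the climb. The forecaster also counted a contact between H4 and O8 in the starting form, lost during rotation, as a further small cost. At the top of the barrier the forecaster pictured a pyramidal nitrogen, a C5-N4 bond approaching a single bond and a tightened C5-O6, with the aryl group swinging past the carbonyl side without much clash. The forecaster thought the gas phase, offering nothing to favour the polar ground state, trimmed the barrier a little, and committed to a height and an axis length on that reasoning.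

Now the calculation. The measure is gas-phase electronic energy, from the first minimum. It finds a climb of 18.7 kcal/mol to the saddle point. The path started from a single initial conformer. The forecast of 18.5 kcal/mol for the barrier was 0.2 kcal/mol too low. End minus start is 0.5 kcal/mol, too little to call one the lower. C1 and H4 trade places: C1 is on the side of O6 in the starting form, H4 in the final form.

Take the geometry in order, beginning with the axis. C5-N4 is 1.36 Å in the starting form, 1.45 Å at the top of the barrier and 1.37 Å in the final form. The guess of 1.44 Å for the axis at the transition state turned out 0.01 Å too short. C5-O6 runs from 1.21 Å through 1.20 Å at the top of the barrier to 1.21 Å. C5-C3 is 1.52 Å at all three points. Turn next to the nitrogen. The sum of the three bond angles at N4 reads about 335° at the top of the barrier, against 357° in the starting form and 359° in the final form. Then read the torsions. The torsion angle O6-C5-N4-H4 passes from about -165° in the starting form to 59° at the top of the barrier and to about 0° in the final form. The torsion O6-C5-N4-C1 goes from about -5° through -66° at the top of the barrier to about 170°. At the top of the barrier C1 and H4 straddle the carbonyl plane and lean toward O6. Just one of the two paths over the top was followed. Now follow the contact the forecaster singled out. In the starting form H4···O8 is 2.1 Å, at the top of the barrier 3.6 Å, in the final form 3.8 Å. Finish with the aryl ring. C1-N4 turns as well on the way, and at the top of the barrier the tilt about C1-N4, counted from flat, comes to about 30°; it is about 65° in the starting form and about 85° in the final form. The potential imitates ωB97M-V in def2-TZVPD.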